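`C/[N+:1]([CH2-:8])=[CH:3]/[C:2](C)=O.CS[C:7]#[CH:5]>>CS[C:7]1=[CH:5][C@@H:3]([C:2](C)=O)[N:1](C)[CH2:8]1`

`CC/[CH:3]=[N+:1](/C)[CH2-:8].CS[C:7]#[CH:5]>>CC[C@@H:3]1[N:1](C)[CH2:8][C:7](SC)=[CH:5]1`

One class holds both reactions shown: taken from left to right as drawn, either one is a 1,3-dipolar cycloaddition of an azomethine ylide to an alkyne.

The alkyne is the same in the acetyl member and the ethyl member: it bears a methylthio group on C7 and a hydrogen on C5. Its partner in each reaction has the same ylide core, a nitrogen N1 with a methyl group, a methylene end C8 and a double bond to C3. On the left-hand side N1 carries a formal positive charge and C8 a formal negative charge. On the right-hand side of each reaction stands one neutral molecule, a five-membered ring of N1, C3, C5, C7 and C8. C3-C5 and C8-C7 are the new bonds of that ring. No drawn bond is gone entirely: C5-C7 is drawn triple on the left and double on the right, and C3-N1 is drawn double on the left and single on the right. The changed group sits on C3, an atom of the new bond C3-C5. It is an acetyl group joined through its carbonyl carbon C2 in the acetyl member, and an ethyl group joined through its methylene carbon in the ethyl member. On the right-hand side the group stands on the ring atom C3, bonded to N1 and C5.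

The four reaction energies are electronic energies, computed for the gas phase; the four numbers rest on the structures optimised at B3LYP-D3(BJ)/def2-SVP; a reaction energy is, for both members, the difference between the separate, relaxed molecules of the two sides, left-hand side subtracted from right-hand side; two reaction energies within 1.0 kcal/mol of each other are too close to call; otherwise the more negative one is named as the lower.

The acetyl member has a reaction energy of -71.3 kcal/mol at B3LYP-D3(BJ)/def2-SVP, the ethyl member one of -86.3 kcal/mol: the ethyl member is lower in reaction energy by 15.0 kcal/mol.

The acetyl member's reaction energy at ωB97M-V/def2-TZVP amounts to -73.9 kcal/mol, the ethyl member's to -87.5 kcal/mol, so that the ethyl member lies 13.6 kcal/mol lower.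

Run the ethyl member's reaction forwards and the acetyl member's backwards, on paper: the energy of that exchange is the ethyl member's reaction energy less the acetyl member's.

The shifts from B3LYP-D3(BJ)/def2-SVP to ωB97M-V/def2-TZVP are -2.6 kcal/mol (the acetyl member) and -1.2 kcal/mol (the ethyl member); the difference was -15.0 kcal/mol and becomes -13.6 kcal/mol: a change of 1.4 kcal/mol.

Within the class (545 counted pairs from 374 reactions), one reaction energy shifts by 3.6 kcal/mol and a pair's difference by 0.8 kcal/mol (median sizes); in eight pairs out of ten the difference changes by 1.9 kcal/mol at most; ranking is possible at B3LYP-D3(BJ)/def2-SVP for 468 pairs: at ωB97M-V/def2-TZVP the ranking comes out the same in 447, opposite in none, too close to call in 21; this pair was itself counted.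

Looking ahead to the next pair of this class, take the difference as it stands at B3LYP-D3(BJ)/def2-SVP and use that value at ωB97M-V/def2-TZVP: eight pairs out of ten stay within 1.9 kcal/mol; in 447 of the 468 ranked pairs the lower member stays the same; one reaction energy alone shifts by 3.6 kcal/mol in the median, at least double the 0.8 kcal/mol of a difference; the 1.9 kcal/mol reflects how the differences scatter, not how accurate either level is.

This pair: a change of 1.4 kcal/mol in the difference, within the 1.9 kcal/mol that covers eight pairs in ten; the ethyl member stays the lower member, at B3LYP-D3(BJ)/def2-SVP and at ωB97M-V/def2-TZVP.

How often such an estimate holds was counted on some computed cases of the class; for further cases it may hold less often.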